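The bonds to be made and the bonds to be cut down to single bonds can all be read by their atom labels from this drawing: `CO[CH:2]=[C:3]=O.C[C:6](F)=[C:8]=O>>CO[C@@H:2]1[C:3](=O)[C@@:6](C)(F)[C:8]1=O`. The step drawn here, read from left to right, is a [2+2] cycloaddition of two ketenes to a cyclobutane-1,3-dione. The new bonds are C2-C8 and C3-C6. C2-C3 drops to a single bond, and C6-C8 drops to a single bond. Nothing leaves: every atom of the two starting molecules stays in the product, and the bonds to hydrogen and fluorine are untouched.

Take the left-hand molecule. It is a ketene with a methoxy group on its end carbon, C2, which also holds one hydrogen. C3 is its middle carbon, double-bonded to C2 on one side and to its oxygen on the other. The right-hand molecule is a ketene too. Its end carbon, C6, holds a methyl group and a fluorine, and C8 is its middle carbon, double-bonded to C6 and to its own oxygen.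

The labels give the pairing: the end carbon of each molecule bonds to the middle carbon of the other, C2 to C8 and C6 to C3. The two end carbons stay unbonded to each other, and so do the two middle carbons.

What comes out is a four-membered carbon ring, with C2, C3, C6 and C8 in that sequence around it. The carbonyl groups at C3 and C8 stand across the ring from each other. C2 now sits between these two carbonyl carbons with its methoxy group and hydrogen, and C6 sits between them with its methyl group and fluorine.

Electronic energies in the gas phase, barriers from the complex of the two partners; both levels on geometries from B3LYP-D3(BJ)/def2-SVP. At B3LYP-D3(BJ)/def2-SVP the saddle point lies 2.5 kcal/mol below the separated molecules and above the complex to which they first bind, 5.5 kcal/mol below them: the barriers here count from that complex. The depth of the complex is no sharp number here: in a double-zeta basis close partners borrow each other's basis functions, and that lowers both the complex and the transition state by a few kcal/mol against the separated molecules. Between B3LYP-D3(BJ)/def2-SVP and B3LYP-D3(BJ)/def2-TZVP this step's barrier moves by +1.2 kcal/mol: from 3.0 kcal/mol to 4.2 kcal/mol. In its class, 102 steps computed alike, the same change comes to +1.1 kcal/mol in the median and to between +0.2 kcal/mol and +1.9 kcal/mol in eight of ten: this step lies inside that span. The barrier at B3LYP-D3(BJ)/def2-SVP with the class's median added came within 0.9 kcal/mol of the barrier at B3LYP-D3(BJ)/def2-TZVP in eight of ten or more of these steps: allow for as much on a next step of the class. On this step itself 3.0 kcal/mol with the median added gives 4.1 kcal/mol, 0.1 kcal/mol from the 4.2 kcal/mol at B3LYP-D3(BJ)/def2-TZVP: within that allowance; without the median added the miss is 1.2 kcal/mol; this step is one of the 102 steps counted.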